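The question is how the step `C[S:1][O:5][C:9]1([C:6]#[C:2]CC#N)CCCC1>>C[S@@:1](=[O:5])[C:2](CC#N)=[C:6]=[C:9]1CCCC1` runs: which bonds change, what the transition state looks like and how high the barrier stands.

The forecaster thought of a single cyclic movement through a ring of five atoms with no intermediate. As drawn, from left to right, this step is a [2,3]-sigmatropic rearrangement of a propargylic sulfenate to an allenyl sulfoxide.

The drawn structures give the frame. In the reactant S1 carries a methyl group and is bonded to O5. O5 is bonded to C9, a carbon of a cyclopentane ring, and C9 also bears the alkyne carbon C6. C6 is triply bonded to C2, and C2 carries the cyanomethyl group. Counting along the chain from S1 gives O5, C9, C6 and C2, so S1 and C2 stand at the two ends of that row. As drawn, C2-S1 forms and C9-O5 breaks in the same step. The product has O5-S1 as a double bond, and C2, C6 and C9 make up the allene. The methyl group, the cyanomethyl group and the cyclopentane ring stay where they are in both drawings.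

The forecaster reasoned that the weak sulfur-oxygen single bond of the sulfenate would be traded for the strong sulfur-oxygen bond of the sulfoxide, and it inferred that the step would be exothermic. It argued that the tertiary centre at C9 would ease the loss of the carbon-oxygen bond. The forecaster thought that the cyanomethyl group should make C2 a slightly better acceptor for the sulfur lone pair. It judged that the barrier of such a step should be easy to cross. It reasoned that the transition state should resemble the reactant, and it concluded that the position would be early. The forecaster pictured the carbon-oxygen bond as stretched yet still present, and it pictured the new bond to sulfur as still long.

The calculation starts from the shape of the path. There the path has a single stage, and its transition state carries a single imaginary frequency of 270i cm-1. The geometry of the breaking bond gives a C9-O5 distance of 1.44 Å at the reactant end of the path and a C9-O5 distance of 1.93 Å at the transition state. The forecast of 1.95 Å for C9-O5 turned out 0.02 Å too long, which counts as a hit. The forming bond has a C2-S1 distance of 1.87 Å at the product end of the path and a C2-S1 distance of 2.43 Å at the transition state. The forecast of 2.40 Å for C2-S1 turned out 0.03 Å too short, which counts as a hit. The motion across the barrier top divides between these two bonds: C9-O5 makes up 62% of the stretching of the two forming and breaking bonds in the imaginary mode, and C2-S1 makes up 38% of the stretching of the two forming and breaking bonds in the imaginary mode.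

The bonding comes next, and by bond order is meant the Wiberg bond order in the IAO basis, by charge the IAO charge, at B3LYP-D3(BJ)/def2-SVP. The two bonds named in the drawing show a bond order of 0.31 for C2-S1 at the transition state and a bond order of 0.44 for C9-O5. Beside them stand a bond order of 1.11 for O5-S1, a bond order of 1.33 for C6-C9 and a bond order of 2.39 for C2-C6. The sulfur atom appears as S1 with a charge of 0.32 e at the reactant end of the path and as S1 with a charge of 0.63 e at the transition state. The oxygen atom appears as O5 with a charge of -0.51 e at the reactant end of the path and as O5 with a charge of -0.68 e at the transition state.

The remaining question on the bonds is how far they have come. C2-S1 has made 40% of its change in bond order, and C9-O5 has made 52% of its change in bond order. The two forming and breaking bonds have made 46% of their change in bond order on average, and the structure has a synchronicity of 0.86 at the transition state. As for where the transition state lies along the path, the blind forecast that the transition state would be early does not hold: the transition state is central.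

The energies close the answer, and energies are given in electronic energy at ωB97M-V/def2-TZVP//B3LYP-D3(BJ)/def2-SVP in the gas phase and a barrier is counted from the reactant at its lowest located minimum, unless something else is named. The overall step comes with a reaction energy that comes to -3.9 kcal/mol between the reactant and the product, each at its lowest located minimum, in electronic energy at ωB97M-V/def2-TZVP//B3LYP-D3(BJ)/def2-SVP in the gas phase. To get across, the molecule has to pass a barrier of 20.6 kcal/mol above the reactant at its lowest located minimum, in electronic energy at ωB97M-V/def2-TZVP//B3LYP-D3(BJ)/def2-SVP in the gas phase. The blind forecast of 13.0 kcal/mol for the barrier in electronic energy above the reactant at its lowest located minimum at ωB97M-V/def2-TZVP//B3LYP-D3(BJ)/def2-SVP in the gas phase turned out 7.6 kcal/mol too low.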